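In the diazo compound `CN(C)C(=O)[CH:6]=[N+:8]=[N-:1]` the carbon C6 carries one hydrogen and a dimethylamide group, and the diazo unit runs from C6 through the positively charged N8 to the negatively charged terminal nitrogen N1, which carries no substituent. In the alkyne `c1cc(C[C:4]#[CH:3])co1` the terminal carbon C3 carries one hydrogen, while the internal carbon C4 carries a furanylmethyl group. The two ends of the diazo unit, C6 and N1, can add across the triple bond C4-C3 in two orientations. In the substituted carbon at carbon path, `CN(C)C(=O)[CH:6]=[N+:8]=[N-:1].c1cc(C[C:4]#[CH:3])co1>>CN(C)C(=O)[C@@H:6]1[N:8]=[N:1][CH:3]=[C:4]1Cc1ccoc1`, C6-C4 and N1-C3 form. In the substituted carbon at nitrogen path, `CN(C)C(=O)[CH:6]=[N+:8]=[N-:1].c1cc(C[C:4]#[CH:3])co1>>CN(C)C(=O)[C@@H:6]1[N:8]=[N:1][C:4](Cc2ccoc2)=[CH:3]1`, C6-C3 and N1-C4 form. Each product is a ring of five atoms holding C6, N8, N1, C3 and C4, and in each of them C6-N8 drops to a single bond and C4-C3 to a double bond. The two rings differ in the neighbours of C4: it stands next to C6 in the one and next to N1 in the other.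

From these structures the forecaster reasoned that the alkyl-type group on C4 would polarize the triple bond away from itself. The forecaster took that polarization to leave the larger orbital lobe on C3 in both frontier orbitals of the alkyne, which is probably a mistake: such a polarization usually favours C3 in the HOMO but C4 in the LUMO. The forecaster argued that the carbon of a diazo unit would be its nucleophilic site. On the forecaster's premises, the best overlap would then pair C6 with C3 and leave N1 for C4. The forecaster also reasoned that the furanylmethyl group beside the amide-bearing C6 would press two substituents against each other in the forming ring. The same group beside the bare nitrogen N1 should meet no such partner. The forecaster expected that the substituted carbon at nitrogen path would have the lower barrier. It guessed that the weak electronic preference would add to this second effect and give a definite gap between the two barriers.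

Here the level is ωB97M-V/def2-TZVP//B3LYP-D3(BJ)/def2-SVP in the gas phase, energies are told in electronic energy and a barrier is measured from the separated molecules, save where something else is named. As to the ranking of the two paths, the blind forecast that the substituted carbon at nitrogen path would have the lower barrier does not hold: the barrier in electronic energy above the separated molecules at ωB97M-V/def2-TZVP//B3LYP-D3(BJ)/def2-SVP in the gas phase on the substituted carbon at nitrogen path, 19.4 kcal/mol, is higher than that on the substituted carbon at carbon path, 16.9 kcal/mol. The blind forecast of 2.5 kcal/mol for the gap by which the substituted carbon at nitrogen path would lie below the other, both barriers taken in electronic energy above the separated molecules at ωB97M-V/def2-TZVP//B3LYP-D3(BJ)/def2-SVP in the gas phase, came out 5.0 kcal/mol too large.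

Both transition states have one shape in common: the reacting atoms form a ring of five atoms, and the amide carbonyl is s-trans, with its oxygen on the side of its bond to C6 away from the double bond C6-N8. Take the pairing of C6 with C4: the optimised structure shows C6-C4 at 2.23 Å and N1-C3 at 2.27 Å at the transition state of the substituted carbon at carbon path. Take the pairing of C6 with C3: the saddle point has C6-C3 at 2.20 Å and N1-C4 at 2.24 Å at the transition state of the substituted carbon at nitrogen path. How far these bonds have come needs a measure of bond order, and the bond orders are of Wiberg's kind, in the IAO basis, at B3LYP-D3(BJ)/def2-SVP. The transition state is early in both paths. On the progress of the forming bonds, the two paths are about the same in the mean share of their change in bond order that the two forming bonds have made and the synchronicity, all at the transition state.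

Now the two barriers side by side: the barrier in electronic energy above the separated molecules at ωB97M-V/def2-TZVP//B3LYP-D3(BJ)/def2-SVP in the gas phase of the substituted carbon at nitrogen path lies 2.5 kcal/mol above that of the substituted carbon at carbon path. The substituted carbon at carbon path is favoured over the substituted carbon at nitrogen path, of the paths computed. Each path ends in its ring product, and the reaction energy in electronic energy between the separate, relaxed molecules of the two sides at ωB97M-V/def2-TZVP//B3LYP-D3(BJ)/def2-SVP in the gas phase on the substituted carbon at carbon path, -53.6 kcal/mol, is lower than that on the substituted carbon at nitrogen path, -51.7 kcal/mol. The two saddle points also have a second pair of barriers. The barrier in electronic energy above the separated molecules at B3LYP-D3(BJ)/def2-SVP in the gas phase on the substituted carbon at nitrogen path, 13.9 kcal/mol, is higher than that on the substituted carbon at carbon path, 10.9 kcal/mol.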